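`C[S@:2](=[O:4])[CH2:7][CH2:6]c1ccc(Br)cc1>>C[S:2][OH:4].Brc1ccc([CH:6]=[CH2:7])cc1`

`C[S@@:2](=[O:4])[CH2:7][CH2:6]C=O>>C[S:2][OH:4].O=C[CH:6]=[CH2:7]`

Taken from left to right as drawn, each of the two reactions is a sulfoxide syn elimination.

Both reactions begin with the same stretch of atoms: a methyl group on sulfur S2, O4 on S2, and a link from S2 through C7 to C6, with H6 on C6. The left-hand side of each reaction is that one sulfoxide, and the right-hand side is two molecules. One of these is common to both reactions: the small sulfur compound in which the methyl-bearing S2 is bonded to O4 and O4 carries the former H6. The other is an alkene built on C6 and C7. The new bond H6-O4 forms, H6-C6 breaks, C7-S2 breaks, S2-O4 drops to a single bond, and C6-C7 rises to a double bond.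

The one group that is changed is on C6. In the 4-bromophenyl member, C6 carries a benzene ring through one ring carbon, with bromine on the ring carbon opposite that link. In the formyl member, C6 carries the carbon of a formyl group. On the left-hand side the group shares C6 with H6, and on the right-hand side it is on one end of the double bond. Either way it is on an atom whose bonds change and next to C7, and the bromine is several bonds off.

Lower means further towards the negative; at 1.0 kcal/mol or less apart, two reaction energies are too close to call; the four numbers rest on the structures optimised at B3LYP-D3(BJ)/def2-SVP, on which the harmonic frequencies are computed at the same level; right-hand side less left-hand side, taken between the separate, relaxed molecules of the two sides: that is either member's reaction energy; the level B3LYP-D3(BJ)/def2-SVP and the gas phase are common to the four reaction energies; in the free energies the temperature is 298.15 K and each molecule is an ideal gas at 1 atm; two product molecules have more free motion than the one reactant had, and only the free energy counts that gain of entropy.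

In electronic energy the 4-bromophenyl member shows a reaction energy of 10.9 kcal/mol, the formyl member one of 11.4 kcal/mol; with a difference of 0.5 kcal/mol no lower member is named.

Taken in free energy, the reaction energy is -4.6 kcal/mol in the 4-bromophenyl member's case and -3.1 kcal/mol in the formyl member's; the difference comes to 1.5 kcal/mol, and the lower value belongs to the 4-bromophenyl member.

The difference, the formyl member's reaction energy less the 4-bromophenyl member's, is what a formal exchange would cost or give: the formyl member's reaction forwards together with the 4-bromophenyl member's backwards.

The 4-bromophenyl member's reaction energy shifts by -15.5 kcal/mol between electronic energy and free energy; the formyl member's shifts by -14.5 kcal/mol; the difference between the two changes by 1.0 kcal/mol, from +0.5 kcal/mol to +1.5 kcal/mol.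

The count for this class covers 74 pairs built from 69 reactions: the median sizes are 15.5 kcal/mol for the shift of a reaction energy and 0.8 kcal/mol for the change of a difference; in eight pairs out of ten the change stays at 1.5 kcal/mol or less; ranking is possible in electronic energy for 47 pairs: in free energy the ranking comes out the same in 40, opposite in none, too close to call in 7; the pairs counted for the class include this pair.

If a pair is a new one of this class, estimate the difference in free energy by the one in electronic energy; eight times out of ten the two lie within 1.5 kcal/mol; the ranking is kept in 40 of 47 ranked pairs; one reaction energy alone shifts by 15.5 kcal/mol in the median, at least double the 0.8 kcal/mol of a difference; the accuracy of the harmonic treatment is not what these counts test.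

For this pair the rule is off by 1.0 kcal/mol, a miss within the 1.5 kcal/mol that covers eight pairs in ten; the call is too close in electronic energy; in free energy the lower reaction energy belongs to the 4-bromophenyl member.

How often such an estimate holds was counted on some computed cases of the class; for further cases it may hold less often.

B3LYP-D3(BJ)/def2-SVP puts the electronic reaction energies too low: on the same geometries ωB97M-V/def2-TZVP gives +18.2 kcal/mol for the 4-bromophenyl member and +17.4 kcal/mol for the formyl member. In free energy, by the same corrections as above, they become +2.7 kcal/mol for the 4-bromophenyl member and +2.9 kcal/mol for the formyl member, so there the two reaction energies are too close to rank. In free energy each step is therefore uphill, not downhill.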